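`O=[C:7]=[CH:8]Br.FC(F)(F)[CH:4]=[O:9]>>O=[C:7]1[C@@H:8](Br)[C@H:4](C(F)(F)F)[O:9]1`

`O=[C:7]=[CH:8]F.FC(F)(F)[CH:4]=[O:9]>>O=[C:7]1[C@@H:8](F)[C@H:4](C(F)(F)F)[O:9]1`

One class holds both reactions shown: taken from left to right as drawn, either one is a [2+2] cycloaddition of a ketene with a carbonyl compound to a beta-lactone.

The left-hand side of both the bromo member and the fluoro member holds two separate molecules, and one of them is the same in each: the carbonyl compound `FC(F)(F)[CH:4]=[O:9]`, in which C4 bears the trifluoromethyl group and is doubly bonded to O9. The other is a ketene, in which C7 is doubly bonded to its terminal oxygen atom and to C8. The right-hand side of each member is a single molecule built around a four-membered ring of C7, C8, C4 and O9. Two bonds form, the same ones in both members: C8-C4 links the ketene to the carbonyl carbon, and C7-O9 closes the ring. C8-C7 drops to a single bond, and C4-O9 drops to a single bond. The one group that is changed is the halogen atom: the bromo member has bromine where the fluoro member has fluorine. On the left-hand side this atom stands on C8, the ketene carbon that also bears a hydrogen atom. On the right-hand side it stands on C8 as a ring carbon bonded to C7 and C4. On each side it sits directly on an atom whose bonds change.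

Two reaction energies within 1.0 kcal/mol of each other are too close to call; otherwise the more negative one is named as the lower; either member's reaction energy is a difference between the separate, relaxed molecules of the two sides: right-hand side less left-hand side; what is compared throughout is the reaction energy at B3LYP-D3(BJ)/def2-SVP in the gas phase; neither kind of energy has structures of its own: structures and harmonic frequencies are those of B3LYP-D3(BJ)/def2-SVP; the zero-point-corrected energy of a molecule is its electronic energy together with what its harmonic vibrations hold at absolute zero.

In electronic energy the bromo member shows a reaction energy of -40.7 kcal/mol, the fluoro member one of -49.0 kcal/mol: the fluoro member is lower in reaction energy by 8.3 kcal/mol.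

The bromo member has a reaction energy of -36.2 kcal/mol in the zero-point-corrected energy, the fluoro member one of -44.2 kcal/mol, so that the fluoro member lies 8.0 kcal/mol lower.

Subtracting the bromo member's reaction energy from the fluoro member's gives the energy of a formal exchange: the fluoro member's reaction forwards, the bromo member's backwards.

The step from electronic energy to the zero-point-corrected energy changes the reaction energy of the bromo member by +4.5 kcal/mol and that of the fluoro member by +4.8 kcal/mol; the difference reads -8.3 kcal/mol in electronic energy and -8.0 kcal/mol in the zero-point-corrected energy and so changes by 0.3 kcal/mol.

Within the class (461 counted pairs from 357 reactions), one reaction energy shifts by 4.8 kcal/mol and a pair's difference by 0.2 kcal/mol (median sizes); in eight pairs out of ten the difference changes by 0.4 kcal/mol at most; a lower member is named in electronic energy in 393 pairs; in the zero-point-corrected energy that member stays lower in 388, gives way in none, and the call is too close in 5; that count includes this pair.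

Looking ahead to the next pair of this class, the difference in electronic energy is kept as the estimate in the zero-point-corrected energy, with 0.4 kcal/mol either way covering eight cases out of ten; the ranking is kept in 388 of 393 ranked pairs; single reaction energies are shifted at least twice as much, 4.8 kcal/mol against 0.2 kcal/mol in the median; the accuracy of the harmonic treatment is not what these counts test.

Carried over unchanged, this pair's difference would be off by 0.3 kcal/mol, within the 0.4 kcal/mol allowed; and the fluoro member keeps the lower reaction energy from electronic energy to the zero-point-corrected energy.

How often such an estimate holds was counted on some computed cases of the class; for further cases it may hold less often.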